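The bonds to make and break, by their labels, all sit in `O[CH2:7][NH2:2].C[C:8](C)=[CH2:1]>>[H]/[N:2]=[CH:7]/O.C[CH:8](C)[CH3:1]`. A class here gathers steps in which the same bonds change; in this step two carbon-hydrogen bonds form, a carbon-hydrogen bond breaks, a hydrogen-nitrogen bond breaks, a carbon-nitrogen single bond becomes a double bond and a carbon-carbon double bond becomes a single bond; its fellow members are steps that start from two molecules, from a public data set, recomputed here. In the steps of one class the same bonds change and the same ones share an atom; the members have at most 10 non-hydrogen atoms.

H7-C8 and H2-C1 form, C7-H7 and N2-H2 break, C7-N2 rises to a double bond and C8-C1 drops to a single bond. One molecule is aminomethanol: C7 carries a hydroxyl group, H7 and another hydrogen, and is bonded to N2, which carries H2 and another hydrogen. The other is isobutene: C8 carries two methyl groups and is double-bonded to C1, a methylene end. H7 and H2 start on adjacent atoms, C7 and N2, and end on adjacent atoms, with the former H7 on C8 and the former H2 on C1. At the saddle point the reacting atoms H7, C7, N2, H2, C1 and C8 form a ring of six atoms. On the product side, formimidic acid has C7 doubly bonded to N2, with a hydroxyl group and one hydrogen on C7 and one hydrogen on N2. In isobutane, C8 now bears the former H7 and three methyl groups, and C1 is one of those methyl groups.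

Counted from the separated molecules: electronic energies, gas phase, geometries from B3LYP-D3(BJ)/def2-SVP throughout. From B3LYP-D3(BJ)/def2-SVP to ωB97M-V/def2-TZVP this step's barrier goes from 31.8 kcal/mol to 42.0 kcal/mol: by +10.2 kcal/mol. Its class, 62 steps computed alike, has a median of +10.6 kcal/mol for that change, with eight of ten from +9.3 kcal/mol to +12.2 kcal/mol: this step lies inside that span. For a next step of this class computed alike, add the class's median to its barrier at B3LYP-D3(BJ)/def2-SVP and allow 1.6 kcal/mol either way for the barrier at ωB97M-V/def2-TZVP: eight of ten or more of the counted steps lay inside. Taken as it is, this step's barrier at B3LYP-D3(BJ)/def2-SVP misses the one at ωB97M-V/def2-TZVP by 10.2 kcal/mol; adding the median gives 42.4 kcal/mol and leaves 0.4 kcal/mol: within the allowance. This step is itself among the 62 steps counted.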